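What changes, atom by atom, between the two sides of this step?

Let us read the drawing together: `COC[C:3]#[N+:8][CH-:6][C:1](C)=[CH2:4]>>COC[C:3]1=[N:8][CH:6]=[C:1](C)[CH2:4]1`. A methoxymethyl group sits on C3, at one end of the triple bond to N8. A methyl group sits on C1, next to C4, the methylene end of the carbon-carbon double bond. C6 carries one hydrogen.

The step drawn here, read from left to right, is a 1,5-electrocyclisation of a C-vinyl nitrile ylide.

On the left stands one open-chain molecule with two formal charges: plus on N8 and minus on C6. On the right stands one neutral molecule, a five-membered ring with one nitrogen atom in it. C3-C4 forms, and it is the one new bond of the drawing; no bond breaks. C1-C4 drops to a single bond, and C6-C1 rises to a double bond. The triple bond at C3 becomes a carbon-nitrogen double bond inside the ring.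

For both reaction energies the reactant side's energy is taken off the product side's: a difference between the reactant and the product, each at its lowest located minimum; in this class one molecule becomes another; energies, geometries and harmonic frequencies alike come from B3LYP-D3(BJ)/def2-SVP, gas phase. A correction of +2.0 kcal/mol leads from this step's reaction energy of -40.4 kcal/mol in electronic energy to -38.4 kcal/mol with zero-point energy. With the count of molecules unchanged no vibration is won from free motion or lost to it; each vibration holds zero-point energy even at absolute zero, and the correction comes from how stiff the vibrations are on either side. For the 14,077 computed steps of whatever class in which one molecule becomes another, the largest with 26 non-hydrogen atoms, 0.0 kcal/mol is the median correction, and from -0.9 kcal/mol to +1.8 kcal/mol lie four in five; where no class is known, nothing is added to the electronic reaction energy; keep a margin of 1.8 kcal/mol. Counting this class alone, 99 steps give a median correction of +1.9 kcal/mol, four in five between +1.6 kcal/mol and +2.1 kcal/mol; the step told here stands inside that range. The finer rule puts the reaction energy with zero-point energy of a further step of the class at its electronic reaction energy plus 1.9 kcal/mol, margin 0.3 kcal/mol, as far as that range reaches from the median; it is the correction's spread that the margin measures: how accurate the reaction energy is at this level is another matter. Worked on this step, the rule by the count of molecules keeps -40.4 kcal/mol; computed: -38.4 kcal/mol; 2.0 kcal/mol apart, outside the count's margin of 1.8 kcal/mol. Worked with the class's median, -40.4 kcal/mol plus 1.9 kcal/mol comes to -38.5 kcal/mol, 0.1 kcal/mol from the computed -38.4 kcal/mol, inside the class's margin of 0.3 kcal/mol; the nearer estimate is the class's. With the geometries unchanged, a better level, ωB97M-V/def2-TZVP, gives this step an electronic reaction energy of -48.6 kcal/mol.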